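Which bonds have to be made and broken in `O=[C:8]=[C:1](Br)Br.C[C:3]#[CH:2]>>C[C:3]1=[CH:2][C:1](Br)(Br)[C:8]1=O`?

The step drawn here, read from left to right, is a [2+2] cycloaddition of a ketene with an alkyne to a cyclobutenone.

Two bonds are new on the product side, C1-C2 and C8-C3. None of the drawn bonds is gone outright: C1-C8 drops to a single bond, and C3-C2, a triple bond on the left, stands as a double bond on the right.

Which molecules carry these atoms on the left? The ketene `O=[C:8]=[C:1](Br)Br` is dibromoketene: C8 is its carbonyl carbon, and both bromine atoms sit on C1. The alkyne `[CH:2]#[C:3]C` is propyne, with a methyl group on C3 and the terminal hydrogen on C2.

What stands on the right? The product `C[C:3]1=[CH:2][C:1](Br)(Br)[C:8]1=O`, one molecule with a four-membered ring of C1, C2, C3 and C8, places the dibromo carbon C1 next to the hydrogen-bearing C2, and the carbonyl carbon C8 next to the methyl-bearing C3.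

Geometries, harmonic frequencies and energies are all computed at B3LYP-D3(BJ)/def2-SVP in the gas phase; both reaction energies are differences between the separate, relaxed molecules of the two sides, product side less reactant side; the class is one in which two molecules become one. This step has an electronic reaction energy of -54.4 kcal/mol; with zero-point energy it stands at -50.9 kcal/mol: a correction of +3.5 kcal/mol. Every vibration keeps some energy even at absolute zero, its zero-point energy; where two molecules join, part of their translation and rotation turns into new vibrations, which add to the product side's zero-point energy. Over 22,029 computed steps of every class in which two molecules become one (up to 28 non-hydrogen atoms), the corrections have their median at +4.5 kcal/mol; +3.4 kcal/mol to +5.6 kcal/mol holds four in five; so a step of no known class is estimated by its electronic reaction energy plus 4.5 kcal/mol, with 1.1 kcal/mol as the margin. That margin comes from the classes counted, most of them cycloadditions, and holds less often outside them. In this class by itself 76 steps are counted: a median correction of +4.0 kcal/mol, with four in five from +3.5 kcal/mol to +5.2 kcal/mol; this step's own correction lies at the lower end of that range. With the class known, add 4.0 kcal/mol to a further step's electronic reaction energy to get the one with zero-point energy, with a margin of 1.2 kcal/mol (how far that range reaches from its median); neither margin says how accurate a reaction energy is at this level: each measures the spread of the correction. On this step, by the count of molecules alone, -54.4 kcal/mol plus 4.5 kcal/mol gives -49.9 kcal/mol, 1.0 kcal/mol from the computed -50.9 kcal/mol: inside the count's margin of 1.1 kcal/mol. With the class known, -54.4 kcal/mol plus 4.0 kcal/mol comes to -50.4 kcal/mol, which leaves 0.5 kcal/mol to the computed -50.9 kcal/mol, inside the class's margin of 1.2 kcal/mol; here the class's rule comes nearer.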